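Note to self on this pair: begin with what sits on the reacting carbons. The methyl member as drawn is `C/[N+:6]([CH2-:5])=[CH:4]/C.C/[CH:3]=[CH:7]/CO>>C[N:6]1[CH2:5][C@@H:7](CO)[C@H:3](C)[C@H:4]1C`. Its dipole, `C/[N+:6]([CH2-:5])=[CH:4]/C`, has a methyl group on N6, a methyl group on C4 and a bare methylene end at C5. The alkene, `C/[CH:3]=[CH:7]/CO`, carries a methyl group on C3 and a hydroxymethyl group on C7. Two bonds form, C4-C3 and C5-C7, and a five-membered ring closes through N6. C4-N6 drops to a single bond, and so does C3-C7. The hydrogen member has the same alkene and the dipole `C[N+:6](=[CH2:4])[CH2-:5]`, where C4 is a methylene end like C5. That is the whole change: one group, methyl or hydrogen, on C4, an atom that gains a bond. In the methyl member each carbon of the new C4-C3 bond carries a methyl group; in the hydrogen member C3 alone does.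

The forecaster reasoned that the methyl groups on C4 and C3 would have to pass close to each other as the two carbons came together. It reasoned that this should raise the barrier of the methyl member. The forecaster judged the alkene essentially neutral and any electronic help from the methyl group small. The forecaster expected the hydrogen member to have the lower barrier, and it guessed a moderate gap between the two.

What follows is electronic energy at ωB97M-V/def2-TZVP on geometries from B3LYP-D3(BJ)/def2-SVP in the gas phase, with each barrier counted from the separated molecules, wherever nothing else is named. The blind forecast that the hydrogen member would have the lower barrier holds: the barrier in electronic energy above the separated molecules at ωB97M-V/def2-TZVP//B3LYP-D3(BJ)/def2-SVP in the gas phase for the hydrogen member, -0.1 kcal/mol, is lower than that for the methyl member, 2.9 kcal/mol. Concerning the size of the gap, the blind forecast of 2.5 kcal/mol for the gap by which the hydrogen member would lie below the other, both barriers taken in electronic energy above the separated molecules at ωB97M-V/def2-TZVP//B3LYP-D3(BJ)/def2-SVP in the gas phase, came out 0.5 kcal/mol too small, which counts as a hit. With the methyl group on C4 in place of hydrogen, the barrier in electronic energy above the separated molecules at ωB97M-V/def2-TZVP//B3LYP-D3(BJ)/def2-SVP in the gas phase of the methyl member lies 3.0 kcal/mol above that of the hydrogen member.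

Now the two transition states, one bond at a time. Charges are IAO charges and bond orders are Wiberg bond orders in the IAO basis, at B3LYP-D3(BJ)/def2-SVP. The bond to ask about now is C4-C3, the new bond at the atom that carries the group. C4-C3 at the transition state of the methyl member, 2.30 Å, is shorter than that bond at the transition state of the hydrogen member, 2.49 Å. Next, the two new bonds inside each structure. C5-C7 at the transition state of the methyl member, 2.58 Å, is longer than C4-C3, 2.30 Å, and C4-C3 at the transition state of the hydrogen member, 2.49 Å, and C5-C7, 2.52 Å, are about the same. In terms of progress, C4-C3 and C5-C7 are about equally far along at the transition state of the methyl member, and at the transition state of the hydrogen member, C4-C3 and C5-C7 are about equally far along. The transition state is early in both members.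

The two dipole ends come next, C4 with the group and then C5. The charge on C4 at the transition state of the hydrogen member, -0.30 e, is more negative than that at the transition state of the methyl member, -0.08 e, and the charge on C5 at the transition state of the hydrogen member, -0.31 e, is more positive than that at the transition state of the methyl member, -0.35 e. On the alkene side, the two members are about the same in the charge on C3 and the charge on C7, all at the transition state.

The step ends at the closed rings, `C[C@H]1[C@H](CO)CN(C)[C@@H]1C` for the methyl member and `C[C@H]1CN(C)C[C@@H]1CO` for the hydrogen member. The reaction energy in electronic energy between the separate, relaxed molecules of the two sides at ωB97M-V/def2-TZVP//B3LYP-D3(BJ)/def2-SVP in the gas phase for the hydrogen member, -76.8 kcal/mol, is lower than that for the methyl member, -75.1 kcal/mol.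

That leaves the other new bond, at the methylene end C5. C5-C7 at the transition state of the hydrogen member, 2.52 Å, is shorter than that bond at the transition state of the methyl member, 2.58 Å. Does the C5-C7 distance at the transition state go along with the barrier in this pair?

In this pair the lower barrier in electronic energy above the separated molecules at ωB97M-V/def2-TZVP//B3LYP-D3(BJ)/def2-SVP in the gas phase goes with the shorter C5-C7 distance at the transition state.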